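Look at the left side of `COC(=O)c1ccc([C:5]([S:3][CH2:4][CH:2]=[CH2:8])=[CH2:9])cc1>>COC(=O)c1ccc([C:5](=[S:3])[CH2:9][CH2:8][CH:2]=[CH2:4])cc1` and start with what sits on the reacting atoms. C5 carries the sulfur S3, the methylene end C9 through a double bond, and a benzene ring with a methyl ester group at the opposite ring position. S3 carries a second carbon, the methylene C4. C4 is joined to C2, and C2 has a double bond to the methylene end C8.

Now, what has to change on the way to the right side? C9-C8 forms and S3-C4 breaks. C5-S3 rises to a double bond, and so does C4-C2. C9-C5 drops to a single bond, and C2-C8 drops to a single bond as well. You end with a thioketone on C5 and a new terminal alkene at C4.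

As drawn, from left to right, this step is a Claisen-type [3,3]-sigmatropic rearrangement of an allyl vinyl or allyl aryl ether, sulfide or amine.

The saddle point and the minima on both sides were optimised at B3LYP-D3(BJ)/def2-SVP in the gas phase. At the saddle point, the reacting atoms form a ring of six atoms, a chair. Every other level you meet today is a single point on those structures.

So two questions are open. How high is the barrier? And how far does that number shift from level to level?

For the energies, energies are given in electronic energy at B3LYP-D3(BJ)/def2-SVP in the gas phase, unless something else is named, and a barrier is counted from the reactant at its lowest located minimum. The calculation gives an 18.9 kcal/mol barrier in electronic energy above the reactant at its lowest located minimum at B3LYP-D3(BJ)/def2-SVP in the gas phase. And the two sides? For them you get a -4.5 kcal/mol reaction energy in electronic energy between the separate, relaxed molecules of the two sides at B3LYP-D3(BJ)/def2-SVP in the gas phase.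

Begin the tour with the level that shares the B-family name of the geometry's level and has another basis set. What comes out? The step has a 19.2 kcal/mol barrier in electronic energy above the reactant at its lowest located minimum at B3LYP/6-31G(d)//B3LYP-D3(BJ)/def2-SVP in the gas phase. The two sides stand at a -6.1 kcal/mol reaction energy in electronic energy between the separate, relaxed molecules of the two sides at B3LYP/6-31G(d)//B3LYP-D3(BJ)/def2-SVP in the gas phase. Going from B3LYP-D3(BJ)/def2-SVP to B3LYP/6-31G(d)//B3LYP-D3(BJ)/def2-SVP, in electronic energy in the gas phase, moves the barrier, counted from the reactant at its lowest located minimum, by 0.2 kcal/mol, which counts as about the same.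

Next, keep the basis set of the geometry's level and change the functional. What now? You read a 19.2 kcal/mol barrier in electronic energy above the reactant at its lowest located minimum at PBE0-D3(BJ)/def2-SVP//B3LYP-D3(BJ)/def2-SVP in the gas phase. For the two sides there is a -5.0 kcal/mol reaction energy in electronic energy between the separate, relaxed molecules of the two sides at PBE0-D3(BJ)/def2-SVP//B3LYP-D3(BJ)/def2-SVP in the gas phase. Going from B3LYP-D3(BJ)/def2-SVP to PBE0-D3(BJ)/def2-SVP//B3LYP-D3(BJ)/def2-SVP, in electronic energy in the gas phase, moves the barrier, counted from the reactant at its lowest located minimum, by 0.3 kcal/mol, which counts as about the same.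

The last level differs in both functional and basis set. What does it give? Here the step has a 26.0 kcal/mol barrier in electronic energy above the reactant at its lowest located minimum at ωB97X-D/def2-TZVP//B3LYP-D3(BJ)/def2-SVP in the gas phase. The two sides come with a -2.6 kcal/mol reaction energy in electronic energy between the separate, relaxed molecules of the two sides at ωB97X-D/def2-TZVP//B3LYP-D3(BJ)/def2-SVP in the gas phase. Going from B3LYP-D3(BJ)/def2-SVP to ωB97X-D/def2-TZVP//B3LYP-D3(BJ)/def2-SVP, in electronic energy in the gas phase, raises the barrier, counted from the reactant at its lowest located minimum, by 7.1 kcal/mol.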